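`CC(C)C[C:5](=[O:10])[CH:2]=[C:6]=[O:1].C1C[C:8](=[O:7])C1`

Both reactions use the same partner, cyclobutanone, `O=C1CCC1`, and both involve the same set of reacting atoms. The other molecule has a ketene unit, with C2 double-bonded to C6 and C6 double-bonded to O1, attached to the ketone carbon C5, which carries O10. With an isobutyl group on C5, the reaction is drawn as `CC(C)C[C:5](=[O:10])[CH:2]=[C:6]=[O:1].C1C[C:8](=[O:7])C1>>CC(C)C[C:5]1=[CH:2][C:6](=[O:1])[O:7][C:8]2(CCC2)[O:10]1`.

Which bonds must change? Two bonds form, O10-C8 and C6-O7. C5-C2 rises to a double bond. O10-C5 drops to a single bond, C2-C6 drops to a single bond, and C8-O7 drops to a single bond. The product holds a new six-membered ring that shares one atom with the old four-membered ring.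

What is changed? The group on C5 alone: the second member carries a trifluoromethyl group there, as in `[O:1]=[C:6]=[CH:2][C:5](=[O:10])C(F)(F)F`. C5 takes on no new neighbour, yet C5-C2 and O10-C5 both change in order. Its neighbour O10 takes up the new bond to C8, and C6, two bonds from C5, takes up the new bond to O7. Does the swap touch the barrier? Does it touch O10-C8, right next to the changed group, or C6-O7, further off? And where does the step end?

How high is the barrier in each case? Unless something else is named, an energy here is an electronic energy at ωB97M-V/def2-TZVP on geometries from B3LYP-D3(BJ)/def2-SVP in the gas phase, and a barrier is counted from the separated molecules. In the calculation, from the trifluoromethyl member to the isobutyl member the barrier in electronic energy above the separated molecules at ωB97M-V/def2-TZVP//B3LYP-D3(BJ)/def2-SVP in the gas phase goes up by 1.6 kcal/mol, from 0.5 kcal/mol to 2.1 kcal/mol.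

How far does that hang on the energy method? The same structures carry a second pair of energies, and the barrier in electronic energy above the separated molecules at B3LYP-D3(BJ)/def2-SVP in the gas phase for the isobutyl member, -3.1 kcal/mol, is higher than that for the trifluoromethyl member, -4.7 kcal/mol.

What do the two saddle points look like? Bond orders are Wiberg bond orders in the IAO basis, at B3LYP-D3(BJ)/def2-SVP. The transition state is early in both members.

Start with O10-C8, the forming bond next to the changed group. In the optimised structures, O10-C8 at the transition state of the trifluoromethyl member, 2.27 Å, is longer than that bond at the transition state of the isobutyl member, 2.22 Å. On the bond orders, the share of its change in bond order that O10-C8 has made at the transition state of the trifluoromethyl member, 13%, and that at the transition state of the isobutyl member, 16%, are about the same.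

Then comes C6-O7, the bond from the ketene carbon to the oxygen of cyclobutanone. Here the structures have C6-O7 at the transition state of the trifluoromethyl member, 1.84 Å, is shorter than that bond at the transition state of the isobutyl member, 1.94 Å. For its bond order, the share of its change in bond order that C6-O7 has made at the transition state of the isobutyl member, 31%, is smaller than that at the transition state of the trifluoromethyl member, 38%.

Which new bond stands further along in the trifluoromethyl member? C6-O7 is further along than O10-C8 at the transition state of the trifluoromethyl member. Turning to the other structure, O10-C8 at the transition state of the isobutyl member, 2.22 Å, is longer than C6-O7, 1.94 Å.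

Where does the step end? Both members arrive at the same kind of new ring, and in the calculation the reaction energy in electronic energy between the separate, relaxed molecules of the two sides at ωB97M-V/def2-TZVP//B3LYP-D3(BJ)/def2-SVP in the gas phase for the isobutyl member, -30.3 kcal/mol, is lower than that for the trifluoromethyl member, -29.1 kcal/mol.

Does the C6-O7 distance go along with the barrier in this pair?

In this pair the lower barrier in electronic energy above the separated molecules at ωB97M-V/def2-TZVP//B3LYP-D3(BJ)/def2-SVP in the gas phase goes with the shorter C6-O7 distance at the transition state.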